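`Fc1c(F)c(F)c([C:5]#[N+:1][CH2-:7])c(F)c1F.Fc1cc(F)cc([C:2]#[N:8])c1`

We vary one position here, the group on C5, and we try five groups there: pentafluorophenyl, 3,5-difluorophenyl, 4-cyanophenyl, 3-cyanophenyl and 4-bromophenyl. Let us put one member on the board in full, with its labels: `Fc1c(F)c(F)c([C:5]#[N+:1][CH2-:7])c(F)c1F.Fc1cc(F)cc([C:2]#[N:8])c1>>Fc1cc(F)cc([C:2]2=[N:8][CH2:7][N:1]=[C:5]2c2c(F)c(F)c(F)c(F)c2F)c1`.

On the left stands `Fc1c(F)c(F)c([C:5]#[N+:1][CH2-:7])c(F)c1F`. Reading along it, we have the ring on C5, then C5 triply bonded to N1, then N1 with a positive formal charge, and C7 as a methylene end with a negative formal charge. Its partner is `Fc1cc(F)cc([C:2]#[N:8])c1`, a ring with two fluorines that bears C2 triply bonded to N8. This partner stays the same in all five members. Two bonds form in each member, C5-C2 and C7-N8. C2-N8 and C5-N1 are drawn triple on the left and double on the right. The product, `Fc1cc(F)cc(C2=NCN=C2c2c(F)c(F)c(F)c(F)c2F)c1`, carries a ring of five atoms.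

Now, what differs? In every member an aryl ring is attached directly to C5, one of the carbons that takes up a new bond, and the differences lie on that ring. We can sort the members by where the ring's groups stand. In `[CH2-:7][N+:1]#[C:5]c1ccc(C#N)cc1` and `[CH2-:7][N+:1]#[C:5]c1ccc(Br)cc1` there is one group, cyano or bromo, para to the ring carbon bonded to C5. In `[CH2-:7][N+:1]#[C:5]c1cccc(C#N)c1` the cyano group stands meta, and in `[CH2-:7][N+:1]#[C:5]c1cc(F)cc(F)c1` two fluorines stand meta, which gives this member the same aryl group on C5 and on C2. The pentafluorophenyl member alone has fluorines ortho, and it has them on both sides, with the meta pair and para position filled as well.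

How high is the barrier in each member, and what else changes along with it? Before any energy goes on the board, we agree that unless something else is named, an energy here is an electronic energy at ωB97M-V/def2-TZVP on geometries from B3LYP-D3(BJ)/def2-SVP in the gas phase and a barrier is counted from the separated molecules.

The calculation sets out the barriers in rising order of the barrier in electronic energy above the separated molecules at ωB97M-V/def2-TZVP//B3LYP-D3(BJ)/def2-SVP in the gas phase: the 4-bromophenyl member, 5.7 kcal/mol, and the 3,5-difluorophenyl member, 5.8 kcal/mol, and the 4-cyanophenyl member, 5.8 kcal/mol, and the 3-cyanophenyl member, 6.0 kcal/mol, about the same; the pentafluorophenyl member, 7.4 kcal/mol. Across the series that makes a range of 1.7 kcal/mol between the lowest and the highest value of the barrier in electronic energy above the separated molecules at ωB97M-V/def2-TZVP//B3LYP-D3(BJ)/def2-SVP in the gas phase in the series.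

Let us take one other quantity at a time, beginning with the reaction energy. Computed for the same five, the values stand in rising order of the reaction energy in electronic energy between the separate, relaxed molecules of the two sides at ωB97M-V/def2-TZVP//B3LYP-D3(BJ)/def2-SVP in the gas phase: the 3,5-difluorophenyl member, -65.8 kcal/mol, and the 4-cyanophenyl member, -65.8 kcal/mol, and the pentafluorophenyl member, -65.8 kcal/mol, and the 4-bromophenyl member, -65.6 kcal/mol, and the 3-cyanophenyl member, -65.5 kcal/mol, about the same.

Next we turn to the transition state, and here we fix our terms: the bond orders are of Wiberg's kind, in the IAO basis and the charges are IAO charges, at B3LYP-D3(BJ)/def2-SVP. Where on the path does the transition state lie? In the calculation, the transition state is early in all five members.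

How long is C5-C2 at that point? The optimised structures place the members in rising order of the length of C5-C2 at the transition state: the pentafluorophenyl member, 2.20 Å; the 3-cyanophenyl member, 2.24 Å, and the 3,5-difluorophenyl member, 2.25 Å, and the 4-bromophenyl member, 2.25 Å, and the 4-cyanophenyl member, 2.25 Å, about the same.

And the other new bond? We set two members next to each other, with a C7-N8 distance of 2.34 Å at the transition state of the pentafluorophenyl member beside a C7-N8 distance of 2.35 Å at the transition state of the 4-cyanophenyl member.

Has one of the two new bonds come further than the other in these two members? C5-C2 and C7-N8 are about equally far along at the transition state of the pentafluorophenyl member. Likewise, at the transition state of the 4-cyanophenyl member, C5-C2 and C7-N8 are about equally far along.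

That leaves the charges, and we begin at the carbon that bears the varied group. For C5 the calculation arrives, in rising order of the charge on C5 at the transition state: the 4-bromophenyl member, 0.01 e, and the 3,5-difluorophenyl member, 0.02 e, and the 3-cyanophenyl member, 0.02 e, and the 4-cyanophenyl member, 0.02 e, about the same; the pentafluorophenyl member, 0.07 e.

Then we cross to the partner and look at the nitrogen that meets the methylene end, where N8 has -0.28 e on N8 at the transition state of the pentafluorophenyl member beside -0.29 e on N8 at the transition state of the 4-cyanophenyl member.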